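At which point of its path does the saddle point of the step `C[C:9](C)=[O+:5][O-:7].COC(=O)CC[OH:2]>>COC(=O)CC[O:2][C:9](C)(C)[O:5][OH:7]` lie, and where does that place the step among its like?

Two bonds have to be made and one has to be broken: C9-O2 and O7-H2 form, and O2-H2 breaks. One reactant, `C[C:9](C)=[O+:5][O-:7]`, is the carbonyl oxide of acetone. Its C9 bears two methyl groups and a double bond to O5. O5 carries the formal positive charge and is singly bonded to the terminal O7, which carries the formal negative charge. The other reactant, `COC(=O)CC[OH:2]`, is a methyl ester with a hydroxyl group at the end of its chain. Its O2 bears H2 and a methylene group. A second methylene group links that one to the carbonyl carbon of the ester group, whose other oxygen carries a methyl group.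

The step drawn here, read from left to right, is a gas-phase addition of the O-H bond of a single water or alcohol molecule across a carbonyl oxide.

The account of the step can be read from the two sides of the arrow. O2 becomes attached to C9, and H2 passes from O2 to O7. C9-O5 drops to a single bond, and O5 and O7 stay joined to each other. The formal charges on O5 and O7 are gone in the product, `COC(=O)CC[O:2][C:9](C)(C)[O:5][OH:7]`, which is a neutral hydroperoxide. In that product C9 has four single bonds: to the two methyl groups, to O2 and to O5. It carries no hydrogen on either side of the arrow. O2 now stands between C9 and the methylene group, and O7 ends the chain of oxygens with the former H2 on it. The three bonds that form or break involve four atoms, C9, O2, H2 and O7, and O5 lies between C9 and O7. The two methyl groups on C9, the two methylene groups and the ester group are drawn alike on both sides. How far have C9-O2, O7-H2 and O2-H2 each come at the saddle point, and how does this step compare with others of its class?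

How far a bond has come means the share that it has made of its change in Wiberg bond order between the path's two ends; energies are electronic, at B3LYP-D3(BJ)/def2-SVP, in the gas phase, counted from the complex of the two partners. 13.3 kcal/mol up to the saddle point, -23.9 kcal/mol from end to end of the path. The saddle point has C9-O2 at 2.04 Å (bond order 0.31), O7-H2 at 1.39 Å (bond order 0.32) and O2-H2 at 1.10 Å (bond order 0.57). On the mean the three forming and breaking bonds have come 27% of their way at the saddle point; the 79 steps of its class computed alike show a median of 27%, eight of ten between 20% and 32%: this step lies inside that span. Up to a reaction energy of -31.0 kcal/mol, their median, these steps make up the more downhill half, with saddle points at a median of 23%; the other half at 29%: in this class the bonds have come less far at the saddle points of the more downhill steps; this step is of the less downhill half. Three classes computed alike, in the order of their median reaction energies, each with that median and with the median of how far the bonds have come at its saddle points: 372 steps of the kind a retro-Diels-Alder loss of carbon dioxide from the bicyclic adduct of a 2-pyrone and an alkyne: -53.4 kcal/mol, 39%; this step's own class, 79 steps: -31.0 kcal/mol, 27%; 494 steps of the kind a retro-hetero-Diels-Alder loss of carbon dioxide from a 3,6-dihydro-2-pyranone to a diene: -0.4 kcal/mol, 53%. Within 7 points of the median of this step's class: there lie eight of ten or more of its steps, and so much a next step of the class has to allow for; less far the more downhill that next step is.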